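Which bonds of one alkynol change in each of three rival fragmentations, and how high does each saddle point stand? The reactant is `CC#CCCO`, a chain in which a methyl group, an alkyne, two methylene groups and a hydroxyl group stand in a row. With labels for the two channels that give formaldehyde it reads `C[C:7]#[C:3][CH2:9][CH2:5][OH:8]`.

In channel 3, `C[C:7]#[C:3][CH2:9][CH2:5][OH:8]>>C[CH:7]=[C:3]=[CH2:9].[O:8]=[CH2:5]`, the hydroxyl hydrogen H8 goes to the alkyne carbon that bears the methyl group. C7-H8 forms, O8-H8 breaks and C9-C5 breaks. C5-O8 rises to a double bond, C3-C9 rises to a double bond, C3-C7 drops from a triple to a double bond, and the products are the allene `C=C=CC` and `C=O`.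

In channel 2, `OC[CH2:9][C:3]#[C:7][CH3:10]>>OC[CH:9]=[C:3]=[C:7]=[CH2:10].[H][H]`, the hydroxyl group takes no part. One hydrogen of the methyl group and one of the methylene group next to the alkyne leave as dihydrogen. H10-H9 forms, C10-H10 breaks and C9-H9 breaks, and a cumulene, `C=C=C=CCO`, is left.

In channel 1, `C[C:7]#[C:3][CH2:9][CH2:5][OH:8]>>C[C:7]1=[CH:3][CH2:9]1.[O:8]=[CH2:5]`, H8 goes to the other alkyne carbon. C3-H8 forms and C7-C9 forms, which closes the three-membered ring of `C[C:7]1=[CH:3][CH2:9]1`. O8-H8 breaks and C9-C5 breaks, again giving formaldehyde.

In each channel the reacting atoms form a ring of six atoms at the transition state. How far has each bond come there? On the terms used: charges are IAO charges and bond orders are Wiberg bond orders in the IAO basis, at B3LYP-D3(BJ)/def2-SVP on the data set's geometries.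

The saddle point of the allene channel shows lengths of 1.26 Å for C7-H8 and 1.35 Å for O8-H8 and 2.03 Å for C9-C5 at the transition state of channel 3. On the new bond to hydrogen and the breaking carbon-carbon bond: C7-H8 and C9-C5 are about equally far along at the transition state of channel 3. As to its position, the transition state of channel 3 is central.

For the loss of dihydrogen the optimised structure has lengths of 0.93 Å for H10-H9 and 1.61 Å for C10-H10 and 1.62 Å for C9-H9 at the transition state of channel 2. On the two breaking bonds, at the transition state of channel 2, C10-H10 and C9-H9 are about equally far along, and the transition state of channel 2 is late.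

The cyclopropene channel has four bonds to ask about, with lengths of 1.15 Å for C3-H8 and 2.02 Å for C7-C9 and 1.56 Å for O8-H8 and 1.87 Å for C9-C5 at the transition state of channel 1. For the hydrogen transfer, at the transition state of channel 1, O8-H8 and C3-H8 are about equally far along. For the carbon skeleton, C7-C9 and C9-C5 are about equally far along at the transition state of channel 1. Setting the two pairs against each other, at the transition state of channel 1, C3-H8 is further along than C7-C9, and the transition state of channel 1 is central.

How is the charge spread over the transferring hydrogen and the oxygen in the two formaldehyde channels? Channel 3 carries a charge of 0.25 e on H8 at the transition state of channel 3 and a charge of -0.47 e on O8. Channel 1 carries a charge of 0.21 e on H8 at the transition state of channel 1 and a charge of -0.53 e on O8.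

Now the energies. Throughout, energies are given in electronic energy at ωB97X-D3/def2-TZVP in the gas phase, unless something else is named, and a barrier is counted from the reactant as the data set optimised it. The energies at ωB97X-D3/def2-TZVP are those of the data set of Grambow, Pattanaik and Green; the set checked for each saddle point that the motion of the imaginary mode fits the bonds that change and reports no path followed down from any of them; bond orders, charges and any energy named at B3LYP-D3(BJ)/def2-SVP are ours, on the data set's geometries.

The three barriers come out as follows, in rising order of the barrier in electronic energy at ωB97X-D3/def2-TZVP in the gas phase (above the reactant as the data set optimised it): channel 3, 48.9 kcal/mol; channel 1, 81.5 kcal/mol; channel 2, 92.4 kcal/mol. The two sides of each channel compare in this way, in rising order of the reaction energy in electronic energy at ωB97X-D3/def2-TZVP in the gas phase (between the two sides as the data set optimised them): channel 3, 19.1 kcal/mol; channel 1, 36.2 kcal/mol; channel 2, 49.5 kcal/mol.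

On the verdict, channel 3 has the smallest barrier of the channels told here. Against the loss of dihydrogen, the barrier in electronic energy at ωB97X-D3/def2-TZVP in the gas phase (above the reactant as the data set optimised it) of channel 3 lies 43.5 kcal/mol below that of channel 2. Against the cyclopropene channel, the barrier in electronic energy at ωB97X-D3/def2-TZVP in the gas phase (above the reactant as the data set optimised it) of channel 3 lies 32.6 kcal/mol below that of channel 1.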